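`CCOC(=O)[C:2]1=[CH:3][C@H:8](C)[N:1]=[N:4][CH2:9]1`

The ethyl ester group sits on C2, a ring carbon at one end of the carbon-carbon double bond of `CCOC(=O)[C:2]1=[CH:3][C@H:8](C)[N:1]=[N:4][CH2:9]1`, and C3, at the other end of that double bond, carries one hydrogen. Next to C3 stands C8, a stereocentre that bears a methyl group and one hydrogen and is bonded to N1. The other ring neighbour of C2 is C9, a methylene carbon bonded to N4. N1 and N4 are joined by a double bond, and neither nitrogen carries a substituent. The molecule is thus a six-membered ring of four carbons and two adjacent nitrogens, with one ester group and one methyl group on its carbons.

In this single reaction step, the ring gives up both nitrogen atoms as one molecule. C8-N1 breaks and C9-N4 breaks, which opens the ring at both carbon-nitrogen links. N4-N1 rises to a triple bond, and the departing fragment is dinitrogen, `N#N`. Within the carbon framework, C8-C3 rises to a double bond, C2-C9 rises to a double bond, and C3-C2 drops to a single bond.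

The four ring carbons remain joined as an open chain in the diene `[CH2:9]=[C:2](/[CH:3]=[CH:8]/C)C(=O)OCC`. The methylene carbon C9 is now a terminal carbon of the diene. The ester group stays on C2, an inner carbon of the diene, with its ethyl group unchanged. The methyl group stays on C8, the other end of the diene, and C8 is no longer a stereocentre. As drawn, the double bond between C3 and C8 is trans, with C2 and the methyl group on opposite sides.

A card of this reaction's class is counted over 36 reactions that we have computed ourselves, each with a path that joins its two ends; each is, as drawn, a retro-Diels-Alder loss of dinitrogen from a 3,6-dihydropyridazine to a diene; all of them start from a 3,6-dihydropyridazine with groups beside nitrogen and on the double bond, and vary in the group on a double-bond carbon of 3,6-dihydropyridazine, with a fixed methyl group on the saturated ring carbon on the far side of the double bond. The level is ωB97M-V/def2-TZVP//B3LYP-D3(BJ)/def2-SVP in the gas phase, the energies are electronic, and a barrier counts from the minimum at the reactant end of the path. On the card the middle eight tenths of the barriers run from 11.6 kcal/mol to 12.9 kcal/mol, around a median of 12.3 kcal/mol. Tried on its own members, each left out in turn, the median of the others misses the calculated barrier by 0.5 kcal/mol on the mean; 97% of these estimates lie within two kcal/mol. Made without this reaction, the estimate is 12.3 kcal/mol. Computed for this reaction itself, the barrier is 11.3 kcal/mol. That lies under the lower end of the span of the card's middle eight tenths. At 1.0 kcal/mol too high, the estimate's miss is about as large as the card's mean error of 0.5 kcal/mol. At the saddle point, C8-N1 measures 1.84 Å to 1.90 Å in eight of ten of the card's reactions, 1.87 Å by the card's estimate and 1.92 Å in the calculation; C9-N4 measures 1.74 Å to 1.81 Å in eight of ten of the card's reactions, 1.78 Å by the card's estimate and 1.72 Å in the calculation. As judged by how far its bonds have changed, the saddle point is early.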